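`C[C:4]#[N+:5][C-:1](c1c(F)c(F)c(F)c(F)c1F)[CH:3]=[C:6](C)[CH3:9]>>C/[CH:4]=[N:5]/[C:1](c1c(F)c(F)c(F)c(F)c1F)=[CH:3]\[C:6](C)=[CH2:9]`

`C[C:4]#[N+:5][C-:1](c1ccc(Cl)cc1)[CH:3]=[C:6](C)[CH3:9]>>C/[CH:4]=[N:5]/[C:1](c1ccc(Cl)cc1)=[CH:3]\[C:6](C)=[CH2:9]`

Taken from left to right as drawn, each of the two reactions is a [1,6] shift of hydrogen from a methyl group, cis to the dipole on the far carbon of the vinyl group, to the nitrile carbon of a C-vinyl nitrile ylide, giving a 2-azatriene.

One change separates the two reactions: the group on C1, pentafluorophenyl in the pentafluorophenyl member and 4-chlorophenyl in the 4-chlorophenyl member. The bond changes are identical in the pair, noted once here. Left-hand side: a nitrile ylide, with a triple bond between C4 and N5, a formal plus on N5, a formal minus on C1, a double bond between C3 and C6, and C9 as one of the two methyl groups on C6, carrying H9. Right-hand side: a neutral azatriene with the former H9 on C4. The new bond is H9-C4, and H9-C9 is lost. C9-C6 rises to a double bond, C3-C1 rises to a double bond, and C6-C3 drops to a single bond. The triple bond between C4 and N5 is drawn as a double bond on the right-hand side, and the formal charges are gone. Where the group sits: directly on C1, on each side. C1 is itself an atom whose bonds change: the formally negative carbon on the left-hand side, one end of the double bond to C3 on the right-hand side. Counting from C1, C4 is two bonds off through N5, and C9 is three bonds off through C3 and C6.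

For both members the reaction energy is taken between the reactant and the product, each at its lowest located minimum, right-hand side less left-hand side; structures are not part of the comparison: reactants and products are the gas-phase ones in both media; only the medium changes; the reaction energies stay electronic and at B3LYP-D3(BJ)/def2-SVP; which member has the lower, that is the more negative, reaction energy is said only for differences above 1.0 kcal/mol.

In the gas phase the reaction energy of the pentafluorophenyl member is -18.5 kcal/mol and that of the 4-chlorophenyl member -18.6 kcal/mol; with a difference of 0.1 kcal/mol no lower member is named.

The pentafluorophenyl member has a reaction energy of -19.5 kcal/mol in a conductor-like polarizable continuum model of acetonitrile, the 4-chlorophenyl member one of -18.4 kcal/mol; the two differ by 1.1 kcal/mol, with the pentafluorophenyl member the lower.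

The difference, the 4-chlorophenyl member's reaction energy less the pentafluorophenyl member's, is what a formal exchange would cost or give: the 4-chlorophenyl member's reaction forwards together with the pentafluorophenyl member's backwards.

From the gas phase to the conductor-like model of acetonitrile, -1.0 kcal/mol is the shift of the pentafluorophenyl member's reaction energy and +0.2 kcal/mol that of the 4-chlorophenyl member's; that takes the difference from -0.1 kcal/mol to +1.1 kcal/mol: a change of 1.2 kcal/mol.

For this class the count runs over 123 pairs, which draw on 113 reactions: the median shift of a reaction energy is 0.3 kcal/mol in size, the median change of a difference 0.3 kcal/mol; eight in ten differences change by 0.7 kcal/mol or less; ranking is possible in the gas phase for 88 pairs: in the conductor-like model of acetonitrile the ranking comes out the same in 78, opposite in none, too close to call in 10; this pair is one of the pairs counted for the class.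

If a further pair from the class is to be judged, take the difference in the conductor-like model of acetonitrile to be its value in the gas phase: within 0.7 kcal/mol of that value eight times out of ten; in 78 of the 88 ranked pairs the lower member stays the same; here the difference is no steadier than a single reaction energy, whose median shift is 0.3 kcal/mol against 0.3 kcal/mol; the accuracy of the continuum model is not what these counts test.

This pair's own difference changes by 1.2 kcal/mol between the two settings, outside the rule's 0.7 kcal/mol; the call is too close in the gas phase; in the conductor-like model of acetonitrile the lower reaction energy belongs to the pentafluorophenyl member.

How often such an estimate holds was counted on some computed cases of the class; for further cases it may hold less often.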